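`Cl[B-:8](Cl)([CH2:6][CH:1]=[CH2:5])[N+:3](C1OCCO1)=[CH2:4]>>Cl[B:8](Cl)[N:3](C1OCCO1)[CH2:4][CH2:5][CH:1]=[CH2:6]`

`CC(C)(C)[N+:3]([B-:8](Cl)(Cl)[CH2:6][CH:1]=[CH2:5])=[CH2:4]>>CC(C)(C)[N:3]([B:8](Cl)Cl)[CH2:4][CH2:5][CH:1]=[CH2:6]`

The two reactions drawn here belong to one class: read from left to right, each is a transfer of the allyl group from boron to the imine carbon within the adduct of an allylborane with an imine, over a ring of six, giving an aminoborane.

One change separates the two structures: the group on N3. In the 1,3-dioxolan-2-yl member it is a saturated ring of five atoms, two oxygens and three carbons, attached through the carbon between the oxygens. In the tert-butyl member it is a carbon carrying three methyl groups. The rest is common to both. Each molecule is a neutral adduct with a formal minus charge on B8 and a formal plus charge on N3. B8 carries two chlorines, N3 and the allyl chain C6, C1, C5, with the double bond drawn between C1 and C5. N3 is double-bonded to the methylene C4. In the same step, in both members, C5-C4 forms and C6-B8 breaks; C5-C1 drops to a single bond, C1-C6 rises to a double bond and N3-C4 drops to a single bond. The changed group sits on N3, an atom in neither the bond that forms nor the bond that breaks, directly bonded to C4 of the new bond and to B8 of the broken one. The products are aminoboranes: N3 carries its group, a neutral B8 with the two chlorines, and the chain C4, C5, C1, C6, which ends in a terminal alkene.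

Either member's barrier starts from the reactant at its lowest located minimum; every barrier below is computed at B3LYP-D3(BJ)/def2-SVP in the gas phase; no structure is optimised anew for the other kind of energy: geometries and harmonic frequencies are those of B3LYP-D3(BJ)/def2-SVP; at 1.0 kcal/mol or less a gap counts as too close to call; 298.15 K and 1 atm, ideal gas, are the conditions of the free energies. The members are compared by their boat transition states, and the chair ones are left out.

In electronic energy the barrier is 10.7 kcal/mol for the 1,3-dioxolan-2-yl member and 16.1 kcal/mol for the tert-butyl member, a gap of 5.4 kcal/mol with the 1,3-dioxolan-2-yl member as the lower.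

The 1,3-dioxolan-2-yl member's barrier stands at 12.6 kcal/mol and the tert-butyl member's at 17.4 kcal/mol in free energy; between the two lies a gap of 4.8 kcal/mol, the 1,3-dioxolan-2-yl member being the lower.

With the change of the kind of energy the 1,3-dioxolan-2-yl member's barrier moves by +1.9 kcal/mol and the tert-butyl member's by +1.3 kcal/mol; taken as the tert-butyl member's barrier less the 1,3-dioxolan-2-yl member's, the gap is +5.4 kcal/mol in electronic energy and +4.8 kcal/mol in free energy, a move of 0.6 kcal/mol.

Across 101 counted pairs of 97 reactions in this class, a single barrier moves by a median of 1.6 kcal/mol, the gap of a pair by a median of 0.3 kcal/mol, signs left aside; eight of ten gaps stay within 0.7 kcal/mol; of the 71 pairs whose gap is called in electronic energy, the order in free energy is the same in 64, the reverse in none and too close to call in 7; this pair is one of those counted.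

Should a further pair of this class come up, the gap in electronic energy carries over to free energy as it is, within 0.7 kcal/mol in eight cases of ten; against a gap's 0.3 kcal/mol, a barrier's own median move is 1.6 kcal/mol: twice as much or more; how true the harmonic treatment is lies outside these numbers.

Here the gap moves by 0.6 kcal/mol, which is within the allowance of 0.7 kcal/mol; the 1,3-dioxolan-2-yl member has the lower barrier in electronic energy and in free energy alike: the order holds.

How often such an estimate holds was counted on some computed cases of the class; for further cases it may hold less often.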